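Let us start with the bonds: in `CCC[C:4](=[O:3])[CH:1]=[C:5]=[O:2].[CH:6]#[CH:10]>>CCC[c:4]1[o:3][cH:6][cH:10][c:5](=[O:2])[cH:1]1` we have to make O3-C6 and C5-C10, and none is drawn as breaking outright. As drawn, from left to right, this step is a [4+2] cycloaddition of an alpha-oxoketene with an alkyne to a 4H-pyran-4-one.

We read the left side slowly. In `CCC[C:4](=[O:3])[CH:1]=[C:5]=[O:2]` the propyl chain stands on C4, and C4 carries O3 as a carbonyl oxygen. C4 is joined to C1, a carbon with one hydrogen. C1 is joined by a double bond to C5, and C5 carries O2, also by a double bond. The partner `[CH:6]#[CH:10]` is two carbons, C6 and C10, joined by a triple bond.

Now the right side. The product `CCC[c:4]1[cH:1][c:5](=[O:2])[cH:10][cH:6][o:3]1` has a six-membered ring. Walking round it from O3, we meet C6, C10, C5, C1 and C4, and then we are back at O3. So O3 has to take C6, and C5 has to take C10. The drawing changes bonds between the old atoms as well: C4-C1 rises to a double bond, O3-C4 drops to a single bond, and C1-C5 drops to a single bond.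

With that on the board, we fix our terms. Unless something else is named, an energy here is an electronic energy at B3LYP-D3(BJ)/def2-SVP in the gas phase, and a barrier is counted from the complex of the two partners. For the bonds, the bond orders are of Wiberg's kind, in the IAO basis.

Now we can walk along the path from the reactant end. Where does the transition state lie? The transition state comes at 32% of the stretch of the path in which the bonds change. And how far have the two forming bonds come there, taken as a pair? The two forming bonds have made 23% of their change in bond order at the transition state, on average: by that measure (under 40% early, over 60% late) it is early; where it lies on the way, in per cent of the stretch, is another measure.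

Let us put the atoms of that saddle point on the board, with O3 and C6 on one side and C5 and C10 on the other: 32% into the stretch of the path in which the bonds change, the electronic energy at B3LYP-D3(BJ)/def2-SVP in the gas phase stands at 20.0 kcal/mol above the complex of the two partners; O3-C6 is 2.17 Å long (bond order 0.20), C5-C10 is 2.11 Å long (0.31). How high is the climb to it? The calculation gives a barrier in electronic energy above the complex of the two partners at B3LYP-D3(BJ)/def2-SVP in the gas phase that comes to 20.0 kcal/mol. Right beside it stands a barrier in electronic energy above the complex of the two partners at ωB97M-V/def2-TZVP//B3LYP-D3(BJ)/def2-SVP in the gas phase that comes to 26.4 kcal/mol.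

We walk on towards the product side. Along the path the bonds change in one stage. Our eyes stay on O3-C6 and C5-C10, the two bonds we set out to make: 98% into the stretch of the path in which the bonds change, the electronic energy at B3LYP-D3(BJ)/def2-SVP in the gas phase stands at 45.2 kcal/mol below the complex of the two partners; O3-C6 is 1.47 Å long (bond order 1.00), C5-C10 is 1.51 Å long (1.02). At 98% of that stretch the path is not yet at its end: the energy there lies 13.6 kcal/mol above the minimum at the product end of the path. The step as a whole comes out with a -58.8 kcal/mol reaction energy in electronic energy between the minima at the two ends of the path at B3LYP-D3(BJ)/def2-SVP in the gas phase.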